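Here is a step I was given: `C[N:9]1[C:10](=[O:7])[C:4](=[O:5])[CH:3]=[C:6]1c1ccc(Cl)cc1>>C/[N:9]=[C:6](\c1ccc(Cl)cc1)[CH:3]=[C:4]=[O:5].[C-:10]#[O+:7]`. How high is its barrier, and what does its transition state look like?

On seeing the structures, the forecaster thought that C10 would leave the ring with its oxygen O7 as carbon monoxide. Before we weigh that thought, let us name the step properly and read the drawing together.

The step drawn here, read from left to right, is a loss of carbon monoxide from a pyrrole-2,3-dione to an imidoylketene.

The reactant is a five-membered ring. N9 carries the methyl group, and C6 carries the chlorophenyl group. C10 and C4 are neighbouring carbonyl carbons, bearing O7 and O5. C3 has the one ring hydrogen and is doubly bonded to C6. Two bonds break, N9-C10 and C10-C4, and both of them run to C10. In the open chain on the right, N9-C6 rises to a double bond, C4-C3 rises to a double bond and C3-C6 drops to a single bond, while in the carbon monoxide C10-O7 rises to a triple bond.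

Now put yourself in the forecaster's place, with no calculation at hand. The forecaster reasoned that the two breaking bonds would differ. It argued that C10-C4 should be a weak link between two carbonyl carbons, and that it should stretch far ahead at the transition state. It thought of N9-C10 as an amide bond strengthened by the nitrogen lone pair, and it expected that bond to lag and to lengthen only modestly. The forecaster argued that the ring would give up its conjugation and an amide bond, and it expected that loss to be the cost of the barrier. It also reasoned that the new ketene should gain conjugation with N9-C6 across C3-C6, and that this would lower the cost. The forecaster pictured the bonding at the transition state as lying about midway between reactant and product.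

With that reasoning laid out, we can turn to the calculation, one question at a time. First you need the convention for the energies. Barriers are counted from the reactant at its lowest located minimum; unless something else is named they are given in electronic energy, in the gas phase, at ωB97M-V/def2-TZVP//B3LYP-D3(BJ)/def2-SVP.

Begin with the two ends of the step, where the calculation places a reaction energy in electronic energy between the separate, relaxed molecules of the two sides at ωB97M-V/def2-TZVP//B3LYP-D3(BJ)/def2-SVP in the gas phase that comes to 30.6 kcal/mol. Between those ends, the path runs in one stage. Your first question now has its answer, which is a barrier in electronic energy above the reactant at its lowest located minimum at ωB97M-V/def2-TZVP//B3LYP-D3(BJ)/def2-SVP in the gas phase that comes to 43.2 kcal/mol. The blind forecast of 36.0 kcal/mol for the barrier in electronic energy above the reactant at its lowest located minimum at ωB97M-V/def2-TZVP//B3LYP-D3(BJ)/def2-SVP in the gas phase lies 7.2 kcal/mol under the calculated value.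

Next come the two bonds to C10, starting on the nitrogen side. There the path opens with N9-C10 measuring 1.40 Å at the reactant end of the path and arrives at N9-C10 measuring 2.08 Å at the transition state. The forecast of 1.55 Å for N9-C10 is 0.53 Å shorter than the calculated value.

On the carbon side of the same atom, the path opens with C10-C4 measuring 1.57 Å at the reactant end of the path and arrives at C10-C4 measuring 2.29 Å at the transition state. The forecast of 2.15 Å for C10-C4 is 0.14 Å shorter than the calculated value and counts as a hit.

Lengths are one view of the saddle point, and electrons give another, so we need two more definitions. By bond order is meant the Wiberg bond order in the IAO basis, by charge the IAO charge, at B3LYP-D3(BJ)/def2-SVP.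

Take the departing atom, which shows 0.37 e on C10 at the reactant end of the path and then 0.17 e on C10 at the transition state. Its nitrogen neighbour shows -0.17 e on N9 at the reactant end of the path and then -0.23 e on N9 at the transition state. Its carbon neighbour shows 0.30 e on C4 at the reactant end of the path and then 0.44 e on C4 at the transition state.

Now for the bond orders, beginning with the two bonds that break: the bond order of C10-C4 at the transition state, 0.23, is smaller than that of N9-C10, 0.32. Around the rest of the ring stand N9-C6 with a bond order of 1.67 at the transition state, C4-C3 with a bond order of 1.52 and C3-C6 with a bond order of 1.15. The two carbonyl groups show C10-O7 with a bond order of 2.32 and C4-O5 with a bond order of 2.00.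

That leaves your second question, and for it we measure each breaking bond against its destination. N9-C10 has covered 73% of the way to its product bond order, and C10-C4 has covered 74% of the way to its product bond order. On average the two breaking bonds stand at 73% of their change in bond order, and the step has a synchronicity of 0.99 at the transition state. The two bonds thus break more evenly than the forecaster expected when it put C10-C4 far ahead of N9-C10. The blind forecast that the transition state would be central does not hold: the transition state is late.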